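`COC(OC)[C:7]1=[C:2](F)[C:8](=[O:5])[C:6](=[O:4])[O:1]1>>COC(OC)[C:7]([C:2](F)=[C:8]=[O:5])=[O:1].[C-:6]#[O+:4]`

`Fc1ccc([C:7]2=[C:2](F)[C:8](=[O:5])[C:6](=[O:4])[O:1]2)cc1>>[O+:4]#[C-:6].Fc1ccc([C:7](=[O:1])[C:2](F)=[C:8]=[O:5])cc1`

Read from left to right, both reactions drawn here are of one class: each is a loss of carbon monoxide from a furan-2,3-dione to an alpha-oxoketene.

The two starting molecules differ at one place, the group on C7. The dimethoxymethyl member carries there a carbon with one hydrogen and two methoxy groups; the 4-fluorophenyl member carries a benzene ring with a fluorine opposite the point of attachment. The rest of the drawing is the same in both. Each starting molecule is a five-membered ring of four carbons and one oxygen. Going round it, O1 is joined to C7, C7 is double-bonded to C2, C2 bears a fluorine and is joined to C8, the ketone carbon carrying O5. C8 is joined to C6, the carbonyl carbon carrying O4, and C6 closes the ring back to O1.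

In both members two bonds break, O1-C6 and C6-C8, and no bond forms between separate atoms. C6 leaves with O4, and C6-O4 becomes the triple bond of carbon monoxide. O1 stays on C7, where O1-C7 rises to a double bond. C2-C7 drops to a single bond, and C8-C2 rises to a double bond.

The changed group hangs on C7, and its own bond to C7 is drawn alike on both sides. C7 stands in neither broken bond; it sits next to O1, one end of O1-C6. Besides carbon monoxide, each member gives an open-chain ketene: the changed group stays on the new ketone carbon C7, with the fluorine-bearing ketene carbon C2 beside it.

Every barrier below is an electronic energy in the gas phase; the zero of both barriers is the reactant at its lowest located minimum; each structure is the one optimised at B3LYP-D3(BJ)/def2-SVP, whatever the level of its energy; which barrier is the lower is said only for gaps over 1.0 kcal/mol.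

For the dimethoxymethyl member the barrier at B3LYP-D3(BJ)/def2-SVP is 30.2 kcal/mol, for the 4-fluorophenyl member it is 35.9 kcal/mol; between the two lies a gap of 5.7 kcal/mol, the dimethoxymethyl member being the lower.

At B3LYP-D3(BJ)/def2-TZVP the barrier is 27.0 kcal/mol for the dimethoxymethyl member and 32.1 kcal/mol for the 4-fluorophenyl member: the two lie 5.1 kcal/mol apart, and the dimethoxymethyl member has the lower barrier.

Set against B3LYP-D3(BJ)/def2-SVP, B3LYP-D3(BJ)/def2-TZVP moves the dimethoxymethyl member's barrier by -3.2 kcal/mol and the 4-fluorophenyl member's by -3.8 kcal/mol: the gap (the 4-fluorophenyl member's barrier less the dimethoxymethyl member's) goes from +5.7 kcal/mol to +5.1 kcal/mol and so moves by 0.6 kcal/mol.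

Over 391 counted pairs, made of 284 reactions of this class, barriers move by 3.5 kcal/mol in the median, gaps by 0.2 kcal/mol, each taken without its sign; in eight of ten pairs the gap moves by 0.7 kcal/mol at most; the order that is called at B3LYP-D3(BJ)/def2-SVP, in 226 pairs, stands at B3LYP-D3(BJ)/def2-TZVP in 209, is turned round in none and is too close to call in 17; this pair is one of those counted.

If a further pair of this class is in question, the gap at B3LYP-D3(BJ)/def2-SVP carries over to B3LYP-D3(BJ)/def2-TZVP as it is, within 0.7 kcal/mol in eight cases of ten; a single barrier is another matter: its median move, 3.5 kcal/mol, is at least twice the gap's, 0.2 kcal/mol; none of these numbers says how accurate either level is.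

This pair's own move of the gap, 0.6 kcal/mol, lies within the 0.7 kcal/mol that covers eight cases of ten; the dimethoxymethyl member has the lower barrier at B3LYP-D3(BJ)/def2-SVP and at B3LYP-D3(BJ)/def2-TZVP alike: the order holds.

How often such an estimate holds was counted on some computed cases of the class; for further cases it may hold less often.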